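Here is the step, and you start with what sits on and next to the reacting atoms: `N#Cc1cccc([C:1]([CH:5]=[CH2:3])=[N+:6]=[N-:2])c1>>N#Cc1cccc([C:1]2=[CH:5][CH2:3][N:2]=[N:6]2)c1`. The step drawn here, read from left to right, is a 1,5-electrocyclisation of a vinyldiazo compound to a 3H-pyrazole.

Take the left-hand molecule. What does C1 carry? Three things: an aryl ring, a vinyl group and the diazo unit. The aryl ring is a benzene ring with a cyano group meta to the carbon that holds C1, and its atoms take no part in the bonds that change. The vinyl group consists of C5, which bears one hydrogen, and C3, a methylene end with two hydrogens, and these two atoms are drawn with a double bond between them. The diazo unit is the chain from C1 through N6 to N2: C1 is drawn double-bonded to N6, and N6 double-bonded to N2. Where are the formal charges? N6 carries the positive one and N2 the negative one. So the atoms C3, C5, C1, N6 and N2 form an open chain of five, and its two ends, C3 and N2, are unbonded on the left.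

What has to change? C3-N2 forms, and that is the one new bond of the step. C3-C5 and C1-N6 each drop to a single bond, and C5-C1 rises to a double bond. N2 and N6 are drawn doubly bonded on both sides of the arrow.

And what is new in the product? A five-membered ring of C1, C5, C3, N2 and N6, closed by that new bond. C3 now bears N2 beside its two hydrogens, C1 still holds the aryl ring, and the formal charges are gone.

Both barriers count from the reactant at its lowest located minimum, at B3LYP-D3(BJ)/def2-SVP in the gas phase, with geometries and harmonic frequencies of that level; in this class one molecule passes through the saddle point. Added here is the change in zero-point energy, the energy that a molecule's vibrations keep even at absolute zero. This reaction's barrier: 23.8 kcal/mol in electronic energy, 23.0 kcal/mol with zero-point energy; the correction is -0.8 kcal/mol. Over 57 counted reactions of the class: a median of -1.0 kcal/mol, -1.2 kcal/mol to -0.8 kcal/mol for four in five. Among these reactions a correction of -1.0 kcal/mol brought the electronic barrier to the one with zero-point energy, within a margin of 0.2 kcal/mol, in at least four cases in five. For this reaction the median correction gives 22.8 kcal/mol, the computed barrier 23.0 kcal/mol: a gap of 0.2 kcal/mol, inside the margin.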